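Which bonds change, between which labelled atoms, in the step `C[C:5](=[O:7])[SiH2:3]c1ccc(C#N)cc1>>C[C:5][O:7][SiH2:3]c1ccc(C#N)cc1`, and how high is its barrier? On the left of the arrow, C5 is a carbonyl carbon: it carries a methyl group, a double bond to O7 and a single bond to Si3. As drawn, from left to right, this step is a 1,2-shift of silicon from carbon to oxygen in an acylsilane.

Si3 carries two hydrogens and an aryl ring, and it is bonded directly to a ring carbon. That ring has six carbons, and the ring carbon para to the silicon-bearing carbon carries a cyano group, with its carbon joined to nitrogen by a triple bond. O7 is a terminal oxygen in the reactant, bonded to C5 and to nothing else. Si3 and O7 are thus both attached to the same carbon, and they have no bond between them.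

Going from left to right, Si3-O7 forms, Si3-C5 breaks, and C5-O7 drops to a single bond. In the product `C[C:5][O:7][SiH2:3]c1ccc(C#N)cc1`, O7 is a bridging oxygen between C5 and Si3. Si3 now bears O7, its two hydrogens and the aryl ring, while C5 bears the methyl group and O7, with two bonds as drawn and no hydrogen. The methyl group, the ring and the cyano group are the same on both sides of the arrow. Neither side carries a formal charge, and both hold the same atoms, so the step is an isomerisation.

Counted from the reactant at its lowest located minimum: electronic energies, gas phase, geometries from B3LYP-D3(BJ)/def2-SVP throughout. This step's barrier is 34.2 kcal/mol at B3LYP/def2-SVP and 34.8 kcal/mol at B3LYP-D3(BJ)/def2-SVP: it moves by +0.6 kcal/mol. The 43 steps of its class computed alike show +1.4 kcal/mol in the median for that change, eight of ten between +0.5 kcal/mol and +2.1 kcal/mol: this step lies inside that span. For a next step of this class computed alike: add the class's median to the barrier at B3LYP/def2-SVP and allow for 0.9 kcal/mol: in eight of ten or more of these steps the sum lay that near the barrier at B3LYP-D3(BJ)/def2-SVP. On this step itself 34.2 kcal/mol with the median added gives 35.6 kcal/mol, 0.8 kcal/mol from the 34.8 kcal/mol at B3LYP-D3(BJ)/def2-SVP: within that allowance; without the median added the miss is 0.6 kcal/mol; this step is itself among the 43 steps counted. This step's barrier is better taken from ωB97M-V/def2-TZVP, which on the same geometries gives 26.9 kcal/mol.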